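`c1ccc(O/[CH:6]=[CH:7]/[O:2][CH2:1][C:5]#[CH:4])cc1>>c1ccc(O[C@@H:6]([CH:4]=[C:5]=[CH2:1])[CH:7]=[O:2])cc1`

`C[Si](C)(C)O/[CH:6]=[CH:7]/[O:2][CH2:1][C:5]#[CH:4]>>C[Si](C)(C)O[C@H:6]([CH:4]=[C:5]=[CH2:1])[CH:7]=[O:2]`

One class holds both reactions shown: taken from left to right as drawn, either one is a propargyl Claisen-type [3,3]-sigmatropic rearrangement to an allene.

The one group that changes is the substituent on C6: the phenoxy member carries a phenoxy group there, the trimethylsiloxy member a trimethylsiloxy group. On the left-hand side of each reaction stands a molecule whose reacting part is an open chain with a carbon-carbon double bond, C6-C7. C7 is bonded to O2, O2 to the methylene carbon C1, and C1 to C5, which is joined by a triple bond to the terminal carbon C4. On the right-hand side stands an aldehyde that also contains an allene: C6 bears the aldehyde group through C7 and the allene chain through C4, and C1 is the methylene end of that chain. In both members, the bond C6-C4 forms and the bond O2-C1 breaks. C7-O2 rises to a double bond, and C1-C5 rises to a double bond. C6-C7 drops to a single bond, and C5-C4, drawn triple on the left-hand side, is drawn double on the right-hand side. The changed group is attached through its oxygen atom to C6 on both sides, so it stands on an atom whose bonds change: on the left-hand side at one end of the double bond C6-C7, on the right-hand side on the carbon that holds the new bond C6-C4.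

Reactants and products keep the structures optimised at B3LYP-D3(BJ)/def2-SVP, where their harmonic frequencies are computed as well; either member's reaction energy is a difference between the reactant and the product, each at its lowest located minimum: right-hand side less left-hand side; lower means further towards the negative; at 1.0 kcal/mol or less apart, two reaction energies are too close to call; neither the level nor the medium changes: each number is a reaction energy at B3LYP-D3(BJ)/def2-SVP in the gas phase; free energy is meant at 298.15 K, with each molecule as an ideal gas at 1 atm. For the reaction energy in electronic energy the calculation returns -25.3 kcal/mol for the phenoxy member and -26.4 kcal/mol for the trimethylsiloxy member; the two differ by 1.1 kcal/mol, with the trimethylsiloxy member the lower. In free energy, -26.4 kcal/mol is computed as the reaction energy of the phenoxy member, -25.5 kcal/mol as that of the trimethylsiloxy member, 0.9 kcal/mol from each other: no lower member is named. The difference, the trimethylsiloxy member's reaction energy less the phenoxy member's, is itself a reaction energy: that of a formal exchange, the trimethylsiloxy member's reaction run forwards and the phenoxy member's run backwards. The shifts from electronic energy to free energy are -1.1 kcal/mol (the phenoxy member) and +0.9 kcal/mol (the trimethylsiloxy member); the difference between the two changes by 2.0 kcal/mol, from -1.1 kcal/mol to +0.9 kcal/mol. The count for this class covers 79 pairs built from 54 reactions: 0.9 kcal/mol is the median size of a difference's change, 1.2 kcal/mol that of a reaction energy's shift; in eight pairs out of ten the change is 1.5 kcal/mol or less; a lower member is named in electronic energy in 69 pairs; in free energy that member stays lower in 67, gives way in none, and the call is too close in 2; this pair was itself counted. Looking ahead to the next pair of this class, estimate the difference in free energy by the one in electronic energy; eight times out of ten the two lie within 1.5 kcal/mol; in 67 of the 69 ranked pairs the lower member stays the same; the 0.9 kcal/mol of a difference compares with 1.2 kcal/mol for a reaction energy on its own: larger, though not double; agreement between the two settings is counted; the accuracy of the harmonic treatment is a separate matter. This pair: a change of 2.0 kcal/mol in the difference, outside the 1.5 kcal/mol that covers eight pairs in ten; the trimethylsiloxy member lies lower in electronic energy, while in free energy no lower member can be named.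

How often such an estimate holds was counted on some computed cases of the class; for further cases it may hold less often.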